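How high is the barrier when this amide turns over? Here is the drawing: `c1[c:3]([cH:2]cc2OC(C)(C)C=Cc21)[C:4](=[O:8])[NH:5][c:6]1c([OH:7])c2ccccc2n(C)c1=[O:9]`. The source of both energies and geometries is the neural network potential OrbMol v2. The part that moves is C4-N5. What happens here is a turn around the bond from carbon to nitrogen of an N-aryl amide. On one end, C4 carries the carbonyl oxygen O8 and C3, a carbon of a benzene ring; that ring is fused to an oxygen-containing ring with two methyl groups on one carbon and one ring alkene. On the other end, N5 carries H5 and C6. C6 sits in a nitrogen-containing lactam ring fused to a second benzene ring, and the ring nitrogen bears a methyl group. One neighbour of C6 holds the carbonyl oxygen O9, and the other holds a hydroxyl group whose hydrogen is H7.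

The drawing leaves several questions open. What happens to C4-N5 and to the geometry at N5 on the way up? Which groups pass O8, and on which sides? Do H5 and H7 stay beside their oxygen partners at the top? Does the lactam ring stay put, and does the aryl group on C4 keep its place?

I start with the bond itself. C4-N5 is 1.34 Å in the form it leaves, 1.43 Å at the saddle and 1.39 Å in the form it reaches. The sum of the three bond angles at N5 goes from 360° in the form it leaves to about 340° at the saddle and to 357° in the form it reaches. Now for the groups around it. The side of O8 is held by C6 in the form it leaves and by H5 in the form it reaches. At the saddle point C6 and H5 straddle the carbonyl plane and lean toward O8. The dihedral angle O8-C4-N5-H5 passes from about -175° in the form it leaves to 71° at the saddle point and to about 20° in the form it reaches. The torsion O8-C4-N5-C6 is about 5° in the form it leaves, -60° at the saddle and about 180° in the form it reaches. C6-N5 turns as well on the way.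

Then I check the two contacts. The contact H5···O9 goes from 2.0 Å through 3.4 Å at the saddle to 2.9 Å. At the saddle point the distance H7···O8 measures 1.7 Å; it is 1.6 Å in the form it leaves and 3.4 Å in the form it reaches. OrbMol v2 mimics ωB97M-V in def2-TZVPD. On the aryl end, in the form it leaves the departure from flat about C4-C3 is about 20°, at the transition state about 10°, in the form it reaches about 55°. C4-C3 is 1.49 Å in the form it leaves, 1.47 Å at the saddle point and 1.50 Å in the form it reaches.

Now I turn to the energies. Counting starts at the starting form, in gas-phase electronic energy, save where noted. The step costs a barrier of 21.1 kcal/mol in electronic energy. One initial conformer underlies the barrier. Alongside it I note 20.8 kcal/mol as the free energy of activation at 298 K and one atmosphere (low modes treated after Grimme). Only one of the two paths over the top was followed. My notes also list 9.3 kcal/mol in electronic energy for the reverse step. The end lies 11.8 kcal/mol above the start in electronic energy. The free energy of the step at 298 K comes to 11.3 kcal/mol.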